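The question: what barrier and what reaction energy does each level of theory give for the step `COC(=O)O[C:6]1=[CH:9][C@@H:3](C)[O:5][C:8](=O)[CH2:1]1>>COC(=O)O[C:6](/[CH:9]=[CH:3]/C)=[CH2:1].O=[C:8]=[O:5]`? The answer starts from the drawn ring. The reactant has a six-membered ring of C1, C6, C9, C3, O5 and C8. C6 carries the oxygen of the methyl carbonate group and is double-bonded to C9. C3 carries a methyl group and is bonded to the ring oxygen O5. C8 is the carbonyl carbon of the ring ester, bonded to O5 and to the methylene carbon C1, and C1 is bonded to C6.

Going from left to right, two bonds must break, C1-C8 and C3-O5. C1-C6 rises to a double bond, C9-C3 rises to a double bond and O5-C8 rises to a double bond, while C6-C9 drops to a single bond. C8 leaves with both its oxygens as carbon dioxide. The step drawn here, read from left to right, is a retro-hetero-Diels-Alder loss of carbon dioxide from a 3,6-dihydro-2-pyranone to a diene.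

The saddle point of this step and the minima on both sides were optimised at B3LYP-D3(BJ)/def2-SVP, and each further level named below is a single point on those structures. Unless something else is named, an energy here is an electronic energy at B3LYP-D3(BJ)/def2-SVP in the gas phase, and a barrier is counted from the reactant at its lowest located minimum.

How high is the saddle point at the geometry's own level, and what reaction energy belongs to it? The step has a barrier in electronic energy above the reactant at its lowest located minimum at B3LYP-D3(BJ)/def2-SVP in the gas phase that comes to 33.7 kcal/mol. For the whole step the calculation has a reaction energy of 2.5 kcal/mol in electronic energy between the separate, relaxed molecules of the two sides at B3LYP-D3(BJ)/def2-SVP in the gas phase.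

What does each single point give for these two quantities, and what is its shift against the geometry's own level? The single points now come one functional after another. The opening one carries a barrier in electronic energy above the reactant at its lowest located minimum at PBE0-D3(BJ)/def2-TZVP//B3LYP-D3(BJ)/def2-SVP in the gas phase that comes to 36.0 kcal/mol. Beside it stands a reaction energy of 5.2 kcal/mol in electronic energy between the separate, relaxed molecules of the two sides at PBE0-D3(BJ)/def2-TZVP//B3LYP-D3(BJ)/def2-SVP in the gas phase. In electronic energy in the gas phase, the change from B3LYP-D3(BJ)/def2-SVP to PBE0-D3(BJ)/def2-TZVP//B3LYP-D3(BJ)/def2-SVP raises the barrier, counted from the reactant at its lowest located minimum, by 2.3 kcal/mol.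

Next comes a pair of levels that share one functional and differ in basis set. The first of the pair brings a barrier in electronic energy above the reactant at its lowest located minimum at M06-2X/6-31G(d)//B3LYP-D3(BJ)/def2-SVP in the gas phase that comes to 43.0 kcal/mol. Beside that barrier stands a reaction energy of 8.5 kcal/mol in electronic energy between the separate, relaxed molecules of the two sides at M06-2X/6-31G(d)//B3LYP-D3(BJ)/def2-SVP in the gas phase. In electronic energy in the gas phase, the change from B3LYP-D3(BJ)/def2-SVP to M06-2X/6-31G(d)//B3LYP-D3(BJ)/def2-SVP raises the barrier, counted from the reactant at its lowest located minimum, by 9.3 kcal/mol. The second of the pair brings a barrier in electronic energy above the reactant at its lowest located minimum at M06-2X/def2-TZVP//B3LYP-D3(BJ)/def2-SVP in the gas phase that comes to 40.7 kcal/mol. With it comes a reaction energy of 2.5 kcal/mol in electronic energy between the separate, relaxed molecules of the two sides at M06-2X/def2-TZVP//B3LYP-D3(BJ)/def2-SVP in the gas phase. In electronic energy in the gas phase, the change from B3LYP-D3(BJ)/def2-SVP to M06-2X/def2-TZVP//B3LYP-D3(BJ)/def2-SVP raises the barrier, counted from the reactant at its lowest located minimum, by 6.9 kcal/mol.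

Two levels remain, each with its own functional and basis set. One of them brings a barrier in electronic energy above the reactant at its lowest located minimum at ωB97X-D/def2-SVP//B3LYP-D3(BJ)/def2-SVP in the gas phase that comes to 41.0 kcal/mol. With it comes a reaction energy of 6.5 kcal/mol in electronic energy between the separate, relaxed molecules of the two sides at ωB97X-D/def2-SVP//B3LYP-D3(BJ)/def2-SVP in the gas phase. In electronic energy in the gas phase, the change from B3LYP-D3(BJ)/def2-SVP to ωB97X-D/def2-SVP//B3LYP-D3(BJ)/def2-SVP raises the barrier, counted from the reactant at its lowest located minimum, by 7.3 kcal/mol. The remaining level brings a barrier in electronic energy above the reactant at its lowest located minimum at ωB97M-V/def2-TZVP//B3LYP-D3(BJ)/def2-SVP in the gas phase that comes to 39.3 kcal/mol. Beside it stands a reaction energy of 3.4 kcal/mol in electronic energy between the separate, relaxed molecules of the two sides at ωB97M-V/def2-TZVP//B3LYP-D3(BJ)/def2-SVP in the gas phase. In electronic energy in the gas phase, the change from B3LYP-D3(BJ)/def2-SVP to ωB97M-V/def2-TZVP//B3LYP-D3(BJ)/def2-SVP raises the barrier, counted from the reactant at its lowest located minimum, by 5.5 kcal/mol.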